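Take this step as drawn, `C[O:6][C@@H:8](C)[O:2][CH:5](C)C>>C[CH:8]=[O:2].C[O:6][CH:5](C)C`, and look at C8: it carries a methyl group, one hydrogen and two oxygens, O6 and O2. By its class are meant the steps of two public data sets, computed anew, that share its pattern of bonds formed, broken and changed in order between the same elements.

What is the molecule on the left? It is an acetal of acetaldehyde, with C8 as its central carbon and as a stereocentre. O6 joins C8 to a methyl group, and O2 joins C8 to C5. And what sits on C5? You find one hydrogen and two methyl groups, so O2 bears an isopropyl group. That gives C8 two different alkoxy groups, a methoxy group through O6 and an isopropoxy group through O2.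

How many molecules do you get from this one? You get two, and no second reactant is drawn. Which bonds have to go? The C8-O6 bond breaks, and the C5-O2 bond breaks. Every bond to hydrogen stays as drawn, and so does every bond to a methyl group.

What is new on the right? The C8-O2 bond rises to a double bond, which makes the carbonyl group of acetaldehyde, and C8 is a stereocentre no longer. The C5-O6 bond forms, and O6 now bears the methyl group and the isopropyl group of methyl isopropyl ether.

What do the reacting atoms look like at the saddle point? There, C5, O6, C8 and O2 form a ring of four atoms.

Geometries from B3LYP-D3(BJ)/def2-SVP; on them electronic energies in the gas phase, barriers from the minimum at the reactant end of the path. 77.5 kcal/mol at M06-2X/def2-TZVP, 73.0 kcal/mol at ωB97M-V/def2-TZVP: this step's barrier moves by -4.5 kcal/mol between the two. Eight of ten of the 112 steps of its class computed alike show a move between -5.0 kcal/mol and -2.8 kcal/mol, with a median of -3.6 kcal/mol: this step lies inside that span. A next step of this class computed alike: its barrier at M06-2X/def2-TZVP plus the class's median, give or take 1.4 kcal/mol, is what to expect at ωB97M-V/def2-TZVP: it held in eight of ten or more of these steps. On this step itself 77.5 kcal/mol with the median added gives 73.9 kcal/mol, 0.9 kcal/mol from the 73.0 kcal/mol at ωB97M-V/def2-TZVP: within that allowance; with nothing added the two barriers lie 4.5 kcal/mol apart; this step is itself among the 112 steps counted.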